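`Fc1ccc(/[CH:9]=[CH:1]/[CH2:4][O:3][C:7]#[N:5])cc1`

Bonds to make and break: N5-C9 forms and O3-C4 breaks. Everything else in this step is a change of bond order among the same atoms: C7-O3 rises to a double bond, C4-C1 rises to a double bond, N5-C7 drops from triple to double, and C1-C9 drops to a single bond.

Starting material, with labels: `Fc1ccc(/[CH:9]=[CH:1]/[CH2:4][O:3][C:7]#[N:5])cc1`. Reading it from the aromatic end, a phenyl ring with fluorine para to the chain carries C9 directly. C9 is an alkene carbon with one hydrogen, and its partner in the alkene is C1, which also has one hydrogen. The alkene is drawn trans. C1 carries the methylene carbon C4, C4 carries O3, and O3 carries C7, the carbon of a cyano group whose nitrogen is N5. So the chain runs aryl, C9, C1, C4, O3, C7, N5, and the molecule is a cyanate with its nitrogen at the open end.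

The reacting atoms are C9, C1, C4, O3, C7 and N5, and at the transition state they form a ring of six atoms. The one group other than hydrogen on these atoms is the fluorophenyl ring on C9. C1 has one hydrogen, C4 has two, and O3, C7 and N5 have none.

Product, with labels: `Fc1ccc([C@@H:9]([N:5]=[C:7]=[O:3])[CH:1]=[CH2:4])cc1`. The fluorophenyl ring stays on C9, which now also carries one hydrogen, N5 and C1. That makes C9 a saturated carbon with four different groups, drawn with one defined configuration. C1 and C4 are now a vinyl group, with C4 as its methylene end. N5, C7 and O3 make up an isocyanate group, bound to C9 through nitrogen, and O3 is now the terminal atom. C7 stands between O3 and N5 in both structures. The fluorine stays on the ring, para to C9. Reactant and product are isomers.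

46 reactions that we have computed ourselves make up a card of this reaction's class: each, as drawn, a [3,3]-sigmatropic rearrangement of an allylic cyanate or thiocyanate to an isocyanate or isothiocyanate, each with a path that joins its two ends; all of them vary in the (E) group on the end carbon of the allyl part of the cyanate. The level is ωB97M-V/def2-TZVP//B3LYP-D3(BJ)/def2-SVP in the gas phase, the energies are electronic, and a barrier counts from the minimum at the reactant end of the path. From 13.1 kcal/mol to 19.0 kcal/mol run the middle eight tenths of the card's barriers; the median of all is 18.0 kcal/mol. As an estimate for a member left out, the median of the others has a mean absolute error of 1.6 kcal/mol; for 76% of the members it lies within two kcal/mol. The card's estimate for this reaction, made without it, comes to 18.0 kcal/mol. Computed for this reaction itself, the barrier is 17.6 kcal/mol. That lies inside the span of the card's middle eight tenths. The estimate is 0.4 kcal/mol too high; this miss is smaller than the card's mean error, 1.6 kcal/mol. At the saddle point, N5-C9: between 2.42 Å and 2.59 Å in eight of ten of the card's reactions, 2.49 Å by the card's estimate, 2.53 Å in the calculation; O3-C4: between 2.03 Å and 2.10 Å in eight of ten of the card's reactions, 2.06 Å by the card's estimate, 2.10 Å in the calculation. Judged by how far the bond changes have come, the transition state is early.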